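What happens at the reacting atoms of the step `CC[N+:8](=[CH2:2])[O-:9].O=C(C(F)(F)F)[CH:5]=[CH2:3]>>CC[N:8]1[CH2:2][CH2:3][C@H:5](C(=O)C(F)(F)F)[O:9]1`, how far does its barrier depend on the method of calculation, and what allowance does a next step of its class need? In `CC[N+:8](=[CH2:2])[O-:9]` the carbon C2 is a methylene end, bearing two hydrogens and joined by a double bond to N8. N8 carries the ethyl group and a formal positive charge, and its other neighbour, O9, carries a formal negative charge. In `O=C(C(F)(F)F)[CH:5]=[CH2:3]` the double bond runs from C3, a second methylene end, to C5. C3 bears two hydrogens and no other group. C5 bears one hydrogen and the carbonyl carbon of a ketone, and the trifluoromethyl group sits on that carbonyl carbon. The step drawn here, read from left to right, is a 1,3-dipolar cycloaddition of a nitrone to an alkene. Two bonds form, each between the two molecules: C2-C3 joins the two methylene ends, and O9-C5 joins the oxygen to the carbon that bears the ketone. C2-N8 drops to a single bond, and C3-C5 drops to a single bond. N8-O9 is drawn single on each side of the arrow. The carbonyl double bond of the ketone stands as drawn on each side as well. The product `CC[N:8]1[CH2:2][CH2:3][C@H:5](C(=O)C(F)(F)F)[O:9]1` holds a new ring of five atoms, closed by C2-C3 and O9-C5, in which N8 and O9 are neighbours and neither bears a formal charge; N8 keeps the ethyl group, and C5 now bears O9, the ketone and one hydrogen, with a defined configuration as drawn. Gas phase, electronic energies, barriers from the complex of the two partners; the geometries come from B3LYP-D3(BJ)/def2-SVP. The two molecules first bind to a complex that lies 13.8 kcal/mol below them at B3LYP-D3(BJ)/def2-SVP; the saddle point lies above that complex and 4.0 kcal/mol below the separated molecules: hence the barriers here count from the complex. The depth of the complex is no sharp number here: in a double-zeta basis close partners borrow each other's basis functions, and that lowers both the complex and the transition state by a few kcal/mol against the separated molecules. This step's barrier is 9.8 kcal/mol at B3LYP-D3(BJ)/def2-SVP and 13.3 kcal/mol at ωB97M-V/def2-TZVP: it moves by +3.5 kcal/mol. Of its class 386 steps are computed alike: for them that move has a median of +2.8 kcal/mol, and eight of ten lie between +1.4 kcal/mol and +4.1 kcal/mol: this step lies inside that span. Add the class's median to a barrier at B3LYP-D3(BJ)/def2-SVP: in eight of ten or more of these steps the sum lay within 1.4 kcal/mol of the barrier at ωB97M-V/def2-TZVP; on a next step of the class allow for as much. On this step itself 9.8 kcal/mol with the median added gives 12.6 kcal/mol, 0.7 kcal/mol from the 13.3 kcal/mol at ωB97M-V/def2-TZVP: within that allowance; without the median added the miss is 3.5 kcal/mol; this step is itself among the 386 steps counted.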